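`C1CO[B:2]([CH2:5][CH:7]=[CH2:3])O1.C1CC1[CH:4]=[O:9]`

Boron B2 sits in a five-membered ring with two oxygens and an ethylene bridge, and its third bond goes to C5 of a three-carbon chain; C4 carries a cyclopropyl ring, a hydrogen and a double bond to O9. The reaction as drawn is `C1CO[B:2]([CH2:5][CH:7]=[CH2:3])O1.C1CC1[CH:4]=[O:9]>>C1CO[B:2]([O:9][C@@H:4](C2CC2)[CH2:3][CH:7]=[CH2:5])O1`. As drawn, from left to right, this step is an allylboration of an aldehyde. On the left stand two molecules: `[CH2:3]=[CH:7][CH2:5][B:2]1OCCO1`, the allylboronic ester of ethylene glycol, and `[O:9]=[CH:4]C1CC1`, cyclopropanecarbaldehyde. On the right stands one, `[CH2:5]=[CH:7][CH2:3][C@@H:4]([O:9][B:2]1OCCO1)C1CC1`, the borate ester of a homoallylic alcohol. Two bonds are new on the product side: C3-C4 joins the terminal alkene carbon of the chain to the carbonyl carbon, and B2-O9 ties the carbonyl oxygen to boron. One bond is gone: C5-B2. In the chain, C3-C7 drops to a single bond and C7-C5 rises to a double bond, which makes C5 the methylene end of the new alkene. O9-C4 drops to a single bond. C4 now bears O9, C3, the cyclopropyl ring and a hydrogen, and it is drawn as a stereocentre with one configuration. B2 now bears O9 and the two ring oxygens. C3 is now a methylene group between C4 and C7. Reaction energies are differences between the separate, relaxed molecules of the two sides; both levels are run on one set of geometries, from B3LYP-D3(BJ)/def2-SVP; electronic energies in the gas phase are used throughout. From B3LYP-D3(BJ)/def2-SVP to B3LYP-D3(BJ)/def2-TZVP this step's reaction energy goes from -40.3 kcal/mol to -35.2 kcal/mol, a shift of +5.1 kcal/mol. For this class (98 counted steps), the same change of level shifts the reaction energy by +6.1 kcal/mol in the median, by +5.1 kcal/mol to +6.9 kcal/mol in eight of ten; this step is among those counted and lies at the lower end of that span. For a further step of this class, add 6.1 kcal/mol to its reaction energy at B3LYP-D3(BJ)/def2-SVP to estimate the one at B3LYP-D3(BJ)/def2-TZVP, with a margin of 1.0 kcal/mol, that span's farthest reach from its median; the margin is on the shift between the two levels alone, not on how accurate either level is. For this step the rule yields -40.3 kcal/mol plus 6.1 kcal/mol, that is -34.2 kcal/mol; the calculation at B3LYP-D3(BJ)/def2-TZVP has -35.2 kcal/mol, 1.0 kcal/mol away, inside the margin.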